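The trifluoromethyl member: `FC(F)(F)[n:2]1[n:7][cH:9][n:5][n:3]1>>FC(F)(F)[N-:2][N+:7]#[CH:9].[N:5]#[N:3]`. The 3-pyridyl member: `c1cncc(-[n:2]2[n:7][cH:9][n:5][n:3]2)c1>>c1cncc([N-:2][N+:7]#[CH:9])c1.[N:5]#[N:3]`. As drawn, from left to right, either reaction is a loss of dinitrogen from a 2-substituted tetrazole to a nitrile imine.

One thing differs between the two drawings: the group on N2. In the trifluoromethyl member, that group is a carbon bearing three fluorines. In the 3-pyridyl member, it is a six-membered pyridine ring, and the ring carbon bonded to the tetrazole has one atom between it and the pyridine nitrogen. Everything else is shared. Each reactant is a tetrazole, a five-membered ring of four nitrogens and one carbon. Going round from N2, the ring runs through N7, then C9, which carries the ring's hydrogen, then N5 and N3, and closes back on N2. In both members, two ring bonds break, C9-N5 and N2-N3, and the drawing has no bond forming. N2 is one end of a breaking bond, so the changed group stands directly on an atom that gives up a bond. The products are dinitrogen, made of N3 and N5, and the nitrile imine. That second product is a chain running from C9 through N7 to N2, with a triple bond between C9 and N7, the hydrogen on C9, a positive formal charge on N7, and a negative formal charge on N2, which keeps the changed group.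

The numbers compared are electronic energies in the gas phase; two barriers that lie 1.0 kcal/mol or less apart count as too close to call; the geometries come from B3LYP-D3(BJ)/def2-SVP for both levels; either member's barrier starts from the reactant at its lowest located minimum. At B3LYP-D3(BJ)/def2-SVP, the trifluoromethyl member has a barrier of 33.2 kcal/mol and the 3-pyridyl member one of 39.2 kcal/mol; between the two lies a gap of 6.0 kcal/mol, the trifluoromethyl member being the lower. The trifluoromethyl member's barrier stands at 38.4 kcal/mol and the 3-pyridyl member's at 47.1 kcal/mol at ωB97M-V/def2-TZVP: the two lie 8.7 kcal/mol apart, and the trifluoromethyl member has the lower barrier. The change from B3LYP-D3(BJ)/def2-SVP to ωB97M-V/def2-TZVP moves the trifluoromethyl member's barrier by +5.2 kcal/mol and the 3-pyridyl member's by +7.9 kcal/mol; with its sign, as the 3-pyridyl member's barrier less the trifluoromethyl member's, the gap reads +6.0 kcal/mol and then +8.7 kcal/mol: a move of 2.7 kcal/mol. Across 46 counted pairs of 46 reactions in this class, by size, the median move is 7.6 kcal/mol for a barrier and 0.4 kcal/mol for a gap, and eight gaps of ten move by 1.1 kcal/mol or less; among the 30 pairs with a called gap at B3LYP-D3(BJ)/def2-SVP the order is the same at ωB97M-V/def2-TZVP for 26, the other way round for none and too close to call for 4; this pair is among those counted. Where a further pair of the class comes in, the gap at B3LYP-D3(BJ)/def2-SVP stands for the gap at ωB97M-V/def2-TZVP, give or take 1.1 kcal/mol in eight cases of ten; a single barrier is another matter: its median move, 7.6 kcal/mol, is at least twice the gap's, 0.4 kcal/mol; these numbers are on the change of level alone, not on how true either level is. This pair's gap moves by 2.7 kcal/mol, beyond the allowance of 1.1 kcal/mol; the order of the two holds, with the trifluoromethyl member the lower at B3LYP-D3(BJ)/def2-SVP as at ωB97M-V/def2-TZVP.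

How often such an estimate holds was counted on some computed cases of the class; for further cases it may hold less often.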